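How far along its path does the saddle point of this step lie, and does the step go with its class?

Start with what sits on the atoms that react, in the reaction as drawn: `C[n:9]1[n:3][n:4][c:7](-c2ccc(-c3cccc(F)c3)cc2)[n:1]1>>C[N-:9][N+:1]#[C:7]c1ccc(-c2cccc(F)c2)cc1.[N:3]#[N:4]`. N9 carries a methyl group. C7 carries an aryl group: a benzene ring linked at its para position to a second benzene ring, and that second ring bears a fluorine atom meta to the link. N1, N3 and N4 carry nothing beyond their ring neighbours; they are bare ring nitrogens. N1 stands between the two substituted atoms, bonded to both N9 and C7. N3 is the neighbour of N9 on the other side, N4 is the neighbour of C7, and N3 and N4 are bonded to each other. The molecule on the left is a tetrazole: a five-membered ring of four nitrogens and one carbon.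

The step drawn here, read from left to right, is a loss of dinitrogen from a 2,5-disubstituted tetrazole to a nitrile imine.

Now walk round the ring with the labels in hand. Two bonds break: C7-N4 and N9-N3. These are the two ring bonds that tie the pair N3 and N4 to the rest of the molecule. With both gone, N3 and N4 leave as `[N:3]#[N:4]`, and N3-N4 becomes the triple bond of that small molecule. What remains is `C[N-:9][N+:1]#[C:7]c1ccc(-c2cccc(F)c2)cc1`, the nitrile imine, an open chain in which C7 is triple-bonded to N1. C7-N1 gains triple-bond character in the same step. N1 is still bonded to N9, and N9 still bears its methyl group. The tetrazole is drawn with no formal charges; in the nitrile imine, plus stands on N1 and minus on N9, and dinitrogen is neutral. The aryl group stays on C7, and its two benzene rings and its fluorine atom are drawn alike on both sides. None of the bonds that change lies in the aryl group or the methyl group.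

The calculation followed a path from the saddle point down to both ends: the tetrazole on one side, the nitrile imine and dinitrogen on the other. How far have C7-N4 and N9-N3 come at that saddle point, and where does this step stand among others of its class?

A bond's progress is the share made of its change in Wiberg bond order from end to end of the path; the energies, electronic, in the gas phase, at B3LYP-D3(BJ)/def2-SVP, count from the minimum at the reactant end of the path. 44.0 kcal/mol up to the saddle point, +25.4 kcal/mol from end to end of the path. The saddle point has C7-N4 at 1.83 Å (bond order 0.50) and N9-N3 at 2.16 Å (bond order 0.33). There the two breaking bonds have come 69% of their way on the mean; in its class, 74 steps computed alike, the median is 68% and eight of ten lie between 67% and 71%: this step lies inside that span. Up to a reaction energy of +20.4 kcal/mol, their median, these steps make up the less uphill half, with saddle points at a median of 68%; the other half at 69%: within a point of each other: in this class the two halves do not part; this step is of the more uphill half. Beside two other classes computed alike, from the most downhill on, each with its median reaction energy and the median of how far the bonds have come at its saddle points: 123 steps of the kind a 1,3-dipolar cycloaddition of an azomethine ylide to an alkyne: -67.2 kcal/mol, 21%; 415 steps of the kind a 1,3-dipolar cycloaddition of a nitrone to an alkene: -20.9 kcal/mol, 39%; this step's own class, 74 steps: +20.4 kcal/mol, 68%. Eight of ten or more of the steps of this step's class keep within 3 points of its median; allow for as much on a next step of the class.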